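In `CC(C)(C)[C:2]#[N+:8][CH2-:3].C[C:9]#[C:4]Br>>CC(C)(C)[C:2]1=[N:8][CH2:3][C:9](C)=[C:4]1Br` the bonds to be made are C2-C4 and C3-C9, and no bond is broken outright. One partner, `[CH2-:3][N+:8]#[C:2]C(C)(C)C`, brings a chain of three atoms: C2 carries the tert-butyl group and is joined to N8 by a triple bond, and N8 is joined by a single bond to the methylene carbon C3. As drawn, N8 bears a formal positive charge and C3 a formal negative charge. The other partner, `C[C:9]#[C:4]Br`, brings two carbons joined by a triple bond: C9 carries the methyl group and C4 carries the bromine.

The labels fix the pairing. C2 meets C4, so the carbon with the tert-butyl group ends up bonded to the carbon with the bromine. C3 meets C9, so the methylene carbon ends up bonded to the carbon with the methyl group. In the same step C4-C9 drops to a double bond. The product `C[C:9]1=[C:4](Br)[C:2](C(C)(C)C)=[N:8][CH2:3]1` is a neutral ring of five atoms, in the order C2, N8, C3, C9, C4, with three of them from one partner and two from the other. C2 and N8 are joined there by a double bond, and C3 is a methylene group between N8 and C9. The tert-butyl group, the methyl group and the bromine stay on C2, C9 and C4, and no bond to any of them changes as drawn.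

How high is the barrier on the way to this product? Energies are electronic, at B3LYP-D3(BJ)/def2-SVP; the barrier is counted from the complex of the two partners; each number in a solvent rests on single points at the gas-phase geometries and is set against the gas phase; 0.5 kcal/mol or less counts as about the same. In the calculation this step has a barrier of 12.0 kcal/mol in the gas phase. In acetonitrile the conductor-like model lowers the barrier by 0.2 kcal/mol and SMD lowers it by 0.3 kcal/mol: both count as about the same as in the gas phase. In toluene the conductor-like model lowers the barrier by 0.1 kcal/mol and SMD raises it by 0.1 kcal/mol: both count as about the same as in the gas phase. Between the two solvents in the conductor-like model the barrier differs by 0.1 kcal/mol, which counts as about the same. By charge is meant the IAO charge. The labelled atoms are C2, the carbon bearing the tert-butyl group, the nitrogen N8, the methylene carbon C3, C9, the alkyne carbon bearing the methyl group, and C4, the alkyne carbon bearing the bromine; at them C2-C4 and C3-C9 form and C4-C9 drops to a double bond. At the transition state the labelled atoms bear about as much charge, signs aside, as at the reactant end of the path. Take 100 steps computed alike whose labelled atoms bear about as much charge, signs aside, at the transition state: acetonitrile in the conductor-like model lowers the barrier in 51 of them, leaves it about the same in 33 and raises it in 16; this step is among the 33 with about the same barrier; in SMD acetonitrile leaves this step's barrier about the same.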